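Before any figure is quoted for this step, it pays to ask what the structures themselves say. In `c1coc([C@H:3]2[CH:7]=[CH:9][CH:6]=[CH:5]2)n1` the carbon C3 belongs to a five-membered carbon ring and carries two things besides its ring neighbours: the hydrogen H3 and an oxazole ring, attached through the oxazole carbon that lies between oxygen and nitrogen. On either side of C3 stand C7 and C5, each the start of a double bond, and C9 and C6 close the ring between them. In the product `c1coc([C:3]2=[CH:7][CH:9]=[CH:6][CH2:5]2)n1` the hydrogen sits on the neighbouring carbon C5. So H3-C3 breaks and H3-C5 forms, one hydrogen passing between adjacent ring atoms. The drawn double bonds move round with it: C3-C7 rises to a double bond, C7-C9 drops to a single bond, C9-C6 rises to a double bond, and C6-C5 drops to a single bond. The oxazole ring is drawn alike on both sides.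

How high is the saddle point of this shift? A sceptic asks at once: high in what kind of energy, above what, by which method, in which medium? A convention has to be fixed, and here the level is ωB97M-V/def2-TZVP//B3LYP-D3(BJ)/def2-SVP in the gas phase and the energies are given in electronic energy, unless something else is named; a barrier is counted from the reactant at its lowest located minimum. Under that convention the hydrogen shift has a barrier in electronic energy above the reactant at its lowest located minimum at ωB97M-V/def2-TZVP//B3LYP-D3(BJ)/def2-SVP in the gas phase that comes to 23.1 kcal/mol.

What does the same saddle point give when only the method is exchanged? Keeping the structures of the saddle point and of the minima on both sides as B3LYP-D3(BJ)/def2-SVP gave them, the barrier in electronic energy above the reactant at its lowest located minimum in the gas phase is 21.4 kcal/mol at B3LYP-D3(BJ)/def2-SVP, 22.8 kcal/mol at B3LYP-D3(BJ)/def2-TZVP, 22.1 kcal/mol at M06-2X/6-311+G(d,p) and 23.1 kcal/mol at ωB97M-V/def2-TZVP. How does each method stand against the one that supplied the geometries? For the same functional with another basis, set against B3LYP-D3(BJ)/def2-SVP, B3LYP-D3(BJ)/def2-TZVP//B3LYP-D3(BJ)/def2-SVP raises the barrier, counted from the reactant at its lowest located minimum, by 1.4 kcal/mol, both in electronic energy in the gas phase. For the other functional, set against B3LYP-D3(BJ)/def2-SVP, M06-2X/6-311+G(d,p)//B3LYP-D3(BJ)/def2-SVP moves the barrier, counted from the reactant at its lowest located minimum, by 0.7 kcal/mol, which counts as about the same, both in electronic energy in the gas phase.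

What remains is the medium. Does a continuum around the molecule move the number? With toluene in one model, going from the gas phase to a conductor-like polarizable continuum model of toluene at B3LYP-D3(BJ)/def2-SVP, in electronic energy, moves the barrier, counted from the reactant at its lowest located minimum, by 0.1 kcal/mol, which counts as about the same. With toluene in the second model, going from the gas phase to the SMD (solvation model based on density) continuum model of toluene at B3LYP-D3(BJ)/def2-SVP, in electronic energy, moves the barrier, counted from the reactant at its lowest located minimum, by 0.4 kcal/mol, which counts as about the same. Turning to acetonitrile, going from the gas phase to a conductor-like polarizable continuum model of acetonitrile at B3LYP-D3(BJ)/def2-SVP, in electronic energy, moves the barrier, counted from the reactant at its lowest located minimum, by 0.2 kcal/mol, which counts as about the same. Finally, going from the gas phase to the SMD (solvation model based on density) continuum model of acetonitrile at B3LYP-D3(BJ)/def2-SVP, in electronic energy, moves the barrier, counted from the reactant at its lowest located minimum, by 0.3 kcal/mol, which counts as about the same.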